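In `C/C(Br)=[C:5]1/[CH2:3][C:4](=O)[O:8]1>>CC(Br)=[C:5]=[CH2:3].O=[C:4]=[O:8]`, the bonds that have to break are C3-C4 and O8-C5. As drawn, from left to right, this step is a loss of carbon dioxide from a 4-alkylidene beta-lactone to an allene. What do you have in the reactant? A four-membered ring of C3, C4, O8 and C5. C3 is a methylene carbon, bonded to C4 and C5. C4 carries the carbonyl oxygen and is bonded to the ring oxygen O8. C5 carries the double bond out of the ring, to a carbon bearing bromine and a methyl group. And what is new? C3-C5 rises to a double bond, and C4-O8 rises to a double bond. The allene `[CH2:3]=[C:5]=C(C)Br` has C5 double-bonded on both sides, and carbon dioxide `O=[C:4]=[O:8]` has C4 double-bonded to both oxygens. Electronic energies in the gas phase, barriers from the reactant at its lowest located minimum; both levels on geometries from B3LYP-D3(BJ)/def2-SVP. +4.6 kcal/mol: by so much this step's barrier moves from B3LYP-D3(BJ)/def2-SVP, 47.8 kcal/mol, to ωB97M-V/def2-TZVP, 52.4 kcal/mol. Its class, 60 steps computed alike, has a median of +3.9 kcal/mol for that change, with eight of ten from +3.3 kcal/mol to +4.5 kcal/mol: this step lies over the upper end of that span. A next step of this class computed alike: its barrier at B3LYP-D3(BJ)/def2-SVP plus the class's median, give or take 0.6 kcal/mol, is what to expect at ωB97M-V/def2-TZVP: it held in eight of ten or more of these steps. With nothing added this step's barriers at B3LYP-D3(BJ)/def2-SVP and at ωB97M-V/def2-TZVP lie 4.6 kcal/mol apart; once the median is added the distance is 0.7 kcal/mol (the sum: 51.7 kcal/mol): outside the allowance. This step is itself among the 60 steps counted.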